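What barrier does this step have at each of three levels of theory, and how far apart do those levels lie?

The ring of atoms in which the bonds change has five members at the saddle point of the step `COC(=O)[C:9](C(C)=O)=[N+:7]=[N-:1].c1cc([C:6]#[CH:3])co1>>COC(=O)[C@@:9]1(C(C)=O)[N:7]=[N:1][C:6](c2ccoc2)=[CH:3]1`: C9, N7, N1, C6 and C3. As drawn, from left to right, this step is a 1,3-dipolar cycloaddition of a diazo compound to an alkyne.

In `COC(=O)[C:9](=[N+:7]=[N-:1])C(C)=O`, C9 carries the ester group and the acetyl group and is bonded to N7, which is bonded to the end nitrogen N1. In `[CH:3]#[C:6]c1ccoc1`, C6 carries the furan ring, and C3 is the terminal alkyne carbon with its hydrogen. Two bonds form, C9-C3 and N1-C6, and these join the two molecules at both of their reacting ends. C9-N7 drops to a single bond, and C3-C6 goes from a triple bond to a double bond. In the drawn product, C9 is a ring carbon that holds both the ester group and the acetyl group, and N7 and N1 are doubly bonded to each other within the ring.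

The saddle point and the minima on both sides were optimised at B3LYP-D3(BJ)/def2-SVP in the gas phase, the geometry's own level. The two other levels, B3LYP-D3(BJ)/6-31G(d) and M06-2X/def2-TZVP, are single points on those geometries. Three questions are open. How high is the barrier at each level? What is the reaction energy at each level? How large is the shift of each single point against the geometry's own level?

Unless something else is named, an energy here is an electronic energy at B3LYP-D3(BJ)/def2-SVP in the gas phase and a barrier is counted from the separated molecules. For the geometry's own level, the calculation finds a 20.3 kcal/mol barrier at B3LYP-D3(BJ)/def2-SVP in the gas phase, in electronic energy, above the separated molecules. The single point with the second basis set gives an 18.6 kcal/mol barrier at B3LYP-D3(BJ)/6-31G(d)//B3LYP-D3(BJ)/def2-SVP in the gas phase, in electronic energy, above the separated molecules. The third level, with another functional and another basis set, gives a 27.9 kcal/mol barrier at M06-2X/def2-TZVP//B3LYP-D3(BJ)/def2-SVP in the gas phase, in electronic energy, above the separated molecules.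

Now the reaction energies, in the same order. Going from the two reactants to `COC(=O)[C@]1(C(C)=O)C=C(c2ccoc2)N=N1`, the step has a reaction energy of -39.6 kcal/mol at B3LYP-D3(BJ)/def2-SVP in the gas phase, in electronic energy, between the separate, relaxed molecules of the two sides. The second entry is a reaction energy of -42.7 kcal/mol at B3LYP-D3(BJ)/6-31G(d)//B3LYP-D3(BJ)/def2-SVP in the gas phase, in electronic energy, between the separate, relaxed molecules of the two sides. The third entry is a reaction energy of -35.0 kcal/mol at M06-2X/def2-TZVP//B3LYP-D3(BJ)/def2-SVP in the gas phase, in electronic energy, between the separate, relaxed molecules of the two sides.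

What remains is the shift of the barrier for each single point. In electronic energy in the gas phase, the change from B3LYP-D3(BJ)/def2-SVP to B3LYP-D3(BJ)/6-31G(d)//B3LYP-D3(BJ)/def2-SVP lowers the barrier, counted from the separated molecules, by 1.7 kcal/mol. For the third level, in electronic energy in the gas phase, the change from B3LYP-D3(BJ)/def2-SVP to M06-2X/def2-TZVP//B3LYP-D3(BJ)/def2-SVP raises the barrier, counted from the separated molecules, by 7.6 kcal/mol.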